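The bonds to be made and broken in `CC(C)C[C:2]#[C:6][C@H:3](C)[O:9][S:1]C>>CC(C)C[C:2]([S@:1](C)=[O:9])=[C:6]=[CH:3]C` are C2-S1, which forms, and C3-O9, which breaks. The step drawn here, read from left to right, is a [2,3]-sigmatropic rearrangement of a propargylic sulfenate to an allenyl sulfoxide. In the reactant, S1 carries a methyl group and a single bond to O9, and O9 is attached to C3. C3 is a stereocentre bearing a methyl group and a hydrogen, and its remaining bond runs to C6, one end of the alkyne. The other alkyne carbon, C2, bears an isobutyl group. At the saddle point, the reacting atoms C2, C6, C3, O9 and S1 form a ring of five atoms. The triple bond C2-C6 drops to a double bond, C6-C3 rises to a double bond, and O9-S1 rises to a double bond. The product is an allene with C6 at its centre, and C2 bears S1 beside the isobutyl group. S1 is a sulfoxide sulfur and a stereocentre as drawn, with a methyl group and O9 as its other substituents. Gas phase, electronic energies, barriers from the reactant at its lowest located minimum; the geometries come from B3LYP-D3(BJ)/def2-SVP. This step's barrier reads 21.8 kcal/mol at B3LYP-D3(BJ)/def2-SVP and 23.0 kcal/mol at ωB97M-V/def2-TZVP, a move by +1.2 kcal/mol. For that change the class's median is +1.5 kcal/mol over 138 steps computed alike; eight of ten lie between -0.5 kcal/mol and +4.0 kcal/mol; this step lies inside that span. In size the class's median move, +1.5 kcal/mol, stays under the allowance, so the allowance matters more; the class's median added to the barrier at B3LYP-D3(BJ)/def2-SVP estimates the barrier at ωB97M-V/def2-TZVP for a next step computed alike, 2.5 kcal/mol being the allowance: for eight of ten or more of the counted steps the allowance was enough. This step's own barriers, 21.8 kcal/mol at B3LYP-D3(BJ)/def2-SVP and 23.0 kcal/mol at ωB97M-V/def2-TZVP, differ by 1.2 kcal/mol; the sum comes to 23.3 kcal/mol with the median, 0.3 kcal/mol away: within the allowance. This step belongs to the 138 steps counted.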